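Start at the reactant end of the path, with the two molecules as drawn: `[N-:6]=[N+:9]=[O:5].C[C:3]#[C:7]c1cccc(C#N)c1>>C[c:3]1[n:6][n:9][o:5][c:7]1-c1cccc(C#N)c1`.

The step drawn here, read from left to right, is a 1,3-dipolar cycloaddition of nitrous oxide to an alkyne.

On the left, `[N-:6]=[N+:9]=[O:5]` is a chain of three atoms, N6, N9 and O5, with N9 in the middle. N6 carries the formal negative charge, N9 carries the formal positive charge, and N9 is doubly bonded to each of its two neighbours. The other molecule, `C[C:3]#[C:7]c1cccc(C#N)c1`, is a methyl group and a benzene ring held apart by a triple bond. C3 carries the methyl group, C7 carries the ring, and the ring has a cyano group that stays as it is in the drawing.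

On the right, `C[c:3]1[n:6][n:9][o:5][c:7]1-c1cccc(C#N)c1` has a new ring of five atoms: C3, N6, N9, O5 and C7. Every atom on the left is still there on the right. Reading round the ring, N6 is bonded to C3 and O5 to C7, so the two ends of the chain have gone onto the two ends of the triple bond. Two bonds form, then: N6-C3 and O5-C7. The methyl group ends up on C3 next to N6, and the benzene ring on C7 next to O5. C7-C3 stays in the ring, and so do O5-N9 and N9-N6.

Three things are open for anyone planning to use this step: where the transition state lies, how high it stands, and what the whole step is worth in energy.

For the numbers ahead, unless something else is named, an energy here is an electronic energy at B3LYP-D3(BJ)/def2-SVP in the gas phase and a barrier is counted from the complex of the two partners. The bond orders are of Wiberg's kind, in the IAO basis.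

The atoms to watch on the climb are the pairs that end up bonded, N6 with C3 and O5 with C7. In the calculation, 24% of the way along the stretch of the path in which the bonds change, the electronic energy at B3LYP-D3(BJ)/def2-SVP in the gas phase lies 28.4 kcal/mol above the complex of the two partners; O5-C7 measures 2.25 Å (bond order 0.19), N6-C3 measures 2.10 Å (0.28).

Where does the transition state lie? 31% of the stretch of the path in which the bonds change lies before the transition state.

How high does the energy stand at that point? The calculation finds a barrier of 29.2 kcal/mol in electronic energy above the complex of the two partners at B3LYP-D3(BJ)/def2-SVP in the gas phase, and beside it a barrier of 33.1 kcal/mol in electronic energy above the complex of the two partners at ωB97M-V/def2-TZVP//B3LYP-D3(BJ)/def2-SVP in the gas phase.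

Does that make the transition state early or late? Early or late is judged here by the bond orders: on average the two forming bonds have come 26% of their way at the transition state (early under 40%, late over 60%), which makes it early; the place on the way, in per cent of the stretch, is a second measure. Along the path the bonds change in one stage.

On the other side of the barrier, the same two pairs are the ones to read: N6 with C3, O5 with C7. On the computed path, 98% of the way along the stretch of the path in which the bonds change, the electronic energy at B3LYP-D3(BJ)/def2-SVP in the gas phase lies 25.7 kcal/mol below the complex of the two partners; O5-C7 measures 1.44 Å (bond order 1.04), N6-C3 measures 1.40 Å (1.20). The path goes on beyond the point at 98% of that stretch: the energy there is still 12.9 kcal/mol above the minimum at the product end of the path. For the whole step, the calculation gives a -38.6 kcal/mol reaction energy in electronic energy between the minima at the two ends of the path at B3LYP-D3(BJ)/def2-SVP in the gas phase.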